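A: Read the groups off `CCC[C:6](/[CH:2]=[CH:1]\[CH:4]=[CH2:9])=[O:7]>>CCC[C:6]1=[CH:2][CH:1]=[CH:4][CH2:9][O:7]1`: C6 bears the carbonyl oxygen O7 and a propyl chain, and C9 is a methylene end carrying two hydrogens.

B: What links those two ends?

A: A run of three carbons, each with one hydrogen. C6 is bonded to C2, C2 is double-bonded to C1, C1 is bonded to C4, and C4 is double-bonded to C9.

B: And the middle double bond as drawn?

A: It is cis: C6 and C4 stand on the same side of C1-C2.

B: Which atoms does the new bond join?

A: O7 and C9, the two ends of the open chain. C9-O7 forms, and it is the one new bond in the step. Nothing breaks outright, as every other change is a change of bond order.

B: Then count the double bonds on each side.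

A: The reactant has three, at C6-O7, C1-C2 and C9-C4. The product has two, at C2-C6 and C4-C1. Each of the two new double bonds stands on a link that is drawn single in the reactant.

B: So what does the product look like?

A: It is a ring of six atoms: O7, C6, C2, C1, C4 and C9. O7 now has two single bonds, one to C6 and one to C9. C9 keeps its two hydrogens and is the one ring carbon with no double bond. The propyl chain stays on C6.

B: Any formal charges, and does anything enter or leave?

A: Neither side has a formal charge, and the product is an isomer of the reactant, so one molecule gives one molecule.

B: Then give me the terms for the energies.

A: Each number in a solvent rests on single points at the gas-phase geometries, in electronic energy at B3LYP-D3(BJ)/def2-SVP, and is set against the gas phase; the barrier is counted from the minimum at the reactant end of the path; up to 0.5 kcal/mol counts as about the same.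

B: What stands between the open chain and the ring?

A: The calculation gives this ring closure a barrier of 17.4 kcal/mol in the gas phase.

B: With the conductor-like model, acetonitrile raises the barrier by 0.8 kcal/mol; toluene raises it by 0.4 kcal/mol: the second counts as about the same as in the gas phase.

A: With SMD, acetonitrile raises the barrier by 0.1 kcal/mol; toluene lowers it by 0.2 kcal/mol: both count as about the same as in the gas phase.

B: For acetonitrile SMD leaves the barrier 0.7 kcal/mol below the conductor-like model's, the larger of the two gaps between the models.

A: The charges are IAO charges.

B: The labelled atoms are the carbonyl carbon C6 and its oxygen O7, the three chain carbons C2, C1 and C4, and the methylene carbon C9; C9-O7 forms, C6-O7, C1-C2 and C9-C4 each drop to a single bond, and C2-C6 and C4-C1 each rise to a double bond.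

A: At the transition state the labelled atoms bear about as much charge, signs aside, as at the reactant end of the path.

B: Of every 100 steps computed alike whose labelled atoms bear about as much charge, signs aside, at the transition state, acetonitrile in the conductor-like model lowers the barrier in 51, leaves it about the same in 33 and raises it in 16: this step is one of the 16 with the higher barrier; in SMD acetonitrile leaves this step's barrier about the same.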